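`C[C:7]1(C)[O:6][CH:2]=[C:8]1C(=O)C(F)(F)F>>C[C:7](C)=[C:8](C(=O)C(F)(F)F)[CH:2]=[O:6]`

`C[C:7]1(C)[O:6][CH:2]=[C:8]1c1ccc(Cl)cc1>>C[C:7](C)=[C:8](c1ccc(Cl)cc1)[CH:2]=[O:6]`

The two reactions drawn here belong to one class: read from left to right, each is a four-electron ring opening of a 2H-oxete.

The trifluoroacetyl member and the 4-chlorophenyl member share one core: a four-membered ring of C2, O6, C7 and C8. O6 links C2 to C7; C7 carries two methyl groups and is singly bonded to C8; C2 carries one hydrogen and is double-bonded to C8. In both reactions O6-C7 breaks, and no bond forms between atoms that were apart. O6-C2 rises to a double bond, C8-C7 rises to a double bond, and C2-C8 drops to a single bond. The one group that is changed stands directly on C8, a ring atom whose bonds to C2 and C7 both change order and which neighbours C7, one end of the breaking bond. In the trifluoroacetyl member, C8 carries a carbonyl carbon that bears a trifluoromethyl group; in the 4-chlorophenyl member, C8 carries a benzene ring with chlorine opposite the point of attachment. Neither group has a bond that changes as drawn. Each product is an open chain: C2 and O6 make up an aldehyde group attached to C8, and C8 is double-bonded to C7, which keeps its two methyl groups.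

Each structure is the one optimised in the gas phase, with the solvent model added by a single-point calculation; all barriers here are electronic energies from one level, B3LYP-D3(BJ)/def2-SVP; at 1.0 kcal/mol or less a gap counts as too close to call; both members' barriers are counted from the reactant at its lowest located minimum.

In the gas phase, the trifluoroacetyl member has a barrier of 18.9 kcal/mol and the 4-chlorophenyl member one of 24.5 kcal/mol: the trifluoroacetyl member has the lower barrier, by 5.6 kcal/mol.

The barriers in a conductor-like polarizable continuum model of acetonitrile are 16.5 kcal/mol for the trifluoroacetyl member and 22.4 kcal/mol for the 4-chlorophenyl member: the trifluoroacetyl member has the lower barrier, by 5.9 kcal/mol.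

Between the gas phase and the conductor-like model of acetonitrile the two barriers move by -2.4 kcal/mol (the trifluoroacetyl member) and -2.1 kcal/mol (the 4-chlorophenyl member); the gap, the 4-chlorophenyl member's barrier less the trifluoroacetyl member's, goes from +5.6 kcal/mol to +5.9 kcal/mol: a move of 0.3 kcal/mol.

Across 368 counted pairs of 264 reactions in this class, a single barrier moves by a median of 1.8 kcal/mol, the gap of a pair by a median of 0.4 kcal/mol, signs left aside; eight of ten gaps stay within 0.9 kcal/mol; where the gap is called in the gas phase, in 296 pairs, the order holds in the conductor-like model of acetonitrile in 287, turns in none and is too close to call in 9; this pair is among those counted.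

When a further pair of the class is taken up, the gap in the conductor-like model of acetonitrile is estimated as the gap in the gas phase, plus or minus 0.9 kcal/mol in eight cases of ten; the barriers themselves move at least twice as far: 1.8 kcal/mol in the median against 0.4 kcal/mol; these numbers leave aside how near the continuum model comes to the truth.

The gap of this pair moves by 0.3 kcal/mol, which lies within the 0.9 kcal/mol that covers eight cases of ten; the pair's order holds: the trifluoroacetyl member has the lower barrier in the gas phase and in the conductor-like model of acetonitrile.

How often such an estimate holds was counted on some computed cases of the class; for further cases it may hold less often.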